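How evenly do three bonds share the work when two small alkenes join and hand a hydrogen across in a single step?

We draw the two reactants side by side: `C[C:6](C)=[CH2:5]` and `N[C:4](=[CH2:1])[CH3:2]`. In the alkene, C6 carries two methyl groups and is double-bonded to the methylene carbon C5. In the amine partner, C4 bears the amino group, a double bond to the methylene carbon C1, and a methyl group, C2, one of whose hydrogens is H2. Now the product, `C[C:6](C)([CH2:1][C:4](N)=[CH2:2])[CH3:5]`. Comparing the drawings, C6-C1 forms and C5-H2 forms, while C2-H2 breaks. The double bonds are redrawn as well: C6-C5 drops to a single bond, C1-C4 drops to a single bond, and C4-C2 rises to a double bond. Counting around C1, C4, C2, H2, C5, C6, we see that the reacting atoms form a ring of six at the saddle point.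

So what do we want to know about that ring? How long are the two new contacts and the bond being given up? Is the hydrogen held evenly between its two carbons?

For the geometry, the calculation gives 1.45 Å for C5-H2 and 2.14 Å for C6-C1 and 1.35 Å for C2-H2 at the transition state.

Distances to hydrogen and distances between carbons are hard to weigh against each other, so we turn to bond orders. A word on definitions: bond orders are Wiberg bond orders in the IAO basis and charges are IAO charges, at B3LYP-D3(BJ)/def2-SVP on the data set's geometries. For the hydrogen, the calculation gives a bond order of 0.50 for C2-H2 at the transition state and a bond order of 0.42 for C5-H2. For the carbon-carbon contact, the bond order of C5-H2 at the transition state, 0.42, and that of C6-C1, 0.45, are about the same. Put as shares of each bond's change, C5-H2 has made 44% of its change in bond order at the transition state, C6-C1 has made 47% of its change in bond order, and C2-H2 has made 48% of its change in bond order. On our opening question: C5-H2, C6-C1 and C2-H2 are about equally far along at the transition state. What of the three bonds of the skeleton? There the calculation finds a bond order of 1.28 for C4-C2 at the transition state, a bond order of 1.38 for C1-C4 and a bond order of 1.36 for C6-C5. And which side does the saddle point look like? Here this is a central transition state.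

Does the hydrogen carry charge as it sits between C2 and C5? The calculation assigns a charge of 0.15 e on H2 at the transition state, with a charge of -0.40 e on C2 and a charge of -0.41 e on C5.

Now we need energies, and a convention for them: energies are given in electronic energy at B3LYP-D3/TZVP in the gas phase, unless something else is named, and a barrier is counted from the separate reactants, each as the data set optimised it on its own. The energies are the RGD1 data set's own, at B3LYP-D3/TZVP; the set assigned the saddle point to this reaction with a trained classifier and reports no path followed from it at a DFT level; bond orders and charges are ours, at B3LYP-D3(BJ)/def2-SVP on the data set's geometries. How high is the climb? The calculation gives a barrier in electronic energy at B3LYP-D3/TZVP in the gas phase (above the separate reactants, each as the data set optimised it on its own) that comes to 36.1 kcal/mol. How do the two sides compare? It gives a -18.3 kcal/mol reaction energy in electronic energy at B3LYP-D3/TZVP in the gas phase (between the molecules of the two sides, each as the data set optimised it on its own). For the way back, the calculation gives a reverse barrier of 54.4 kcal/mol in electronic energy at B3LYP-D3/TZVP in the gas phase (above the product as the data set optimised it on its own).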